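How high is the barrier when a fluorophenyl group leaves a boronate for a palladium centre? The drawing gives both ends of the step: `[Pd+:6](<-[OH:4][B-:1]1([c:5]2ccc(cc2)F)OCCO1)(<-[P:3](C(C)(C)C)(C(C)(C)C)C(C)(C)C)[c:2]1nc(N2CCCC2)sc1C(c1ccccc1)=O>>[Pd:6](<-[P:3](C(C)(C)C)(C(C)(C)C)C(C)(C)C)([c:2]1nc(N2CCCC2)sc1C(c1ccccc1)=O)(<-[OH:4][B:1]1OCCO1)[c:5]1ccc(cc1)F`. As drawn, the step is a transmetalation from boron to palladium. At the outset, Pd6 carries a positive charge and holds the thiazole carbon C2, the phosphorus P3 and the hydroxyl oxygen O4, while the negatively charged B1 holds O4, both oxygens of a glycol ring and the fluorophenyl group. The thiazole ring bears a pyrrolidine ring and a benzoyl group. P3 belongs to tri-tert-butylphosphine. Both energies and geometries stem from OrbMol v2, which is a neural network potential. At the start C5 is bound to B1 and already reaches the fourth site on Pd6. Pd6-C5 forms and C5-B1 breaks.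

The forecaster read the start as a zwitterion, with a cationic palladium held by O4 of an anionic boronate and C5 already leaning onto the metal, and judged that much of the reorganisation was done before the saddle point. The moderately electron-poor fluoroaryl group seemed likely to migrate a little more slowly, but the acyl-bearing thiazolyl group made the metal quite electrophilic, and the bulky phosphine kept it low-coordinate and pressed the aryl group toward it, which pointed to a small barrier. The ring of Pd6, O4, B1 and C5 was expected to stay closed through the saddle point while the aryl ring rotated as C5 changed partner. The step was judged clearly downhill, because charge separation collapses in the gas phase, a strong palladium-carbon bond forms and boron regains donation from its oxygens. Two factors were thought to limit that gain: C5 ending opposite the strongly donating phosphine, and O4 becoming a weaker donor on a neutral boron. At the transition state the forecaster pictured C5-B1 well stretched and Pd6-C5 still longer than its final value, which suggested a fairly early saddle point.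

The potential approximates ωB97M-V with def2-TZVPD. The calculation followed the step from the outset over the top to the finish. The measure is gas-phase electronic energy, from the starting minimum. The step has a 9.5 kcal/mol barrier. The path was followed from a single initial conformer. The guess of 8.0 kcal/mol for the barrier was 1.5 kcal/mol too low. Counted from the start, the final form is 1.7 kcal/mol lower, which leaves a barrier of 11.2 kcal/mol for the way back. On the end minus the start the forecaster said -13.0 kcal/mol, which is 11.3 kcal/mol too low. Around Pd6, C5 faces P3 and O4 faces C2 at the top. Pd6-C5 reads 2.17 Å at the top, against 2.44 Å at the outset and 2.05 Å at the finish. The guess for the forming bond at the saddle point, 2.22 Å, lay 0.05 Å too long. C5-B1 is 1.64 Å at the outset and 2.04 Å at the top. On the breaking bond at the saddle point the forecaster gave 1.86 Å, which is 0.18 Å too short. Pd6-C2 runs from 1.95 Å through 1.97 Å at the top to 1.96 Å, and Pd6-P3 moves from 2.35 Å through 2.42 Å at the top to 2.49 Å. B1-O4 goes from 1.53 Å through 1.45 Å at the top to 1.39 Å. The angle C2-Pd6-C5 runs from 96° at the outset to 83° at the top and to 79° at the finish, and the angle P3-Pd6-C5 is 163° at the top and 169° at the finish. The remaining steps of the cycle were not calculated.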